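`N[c:5]1[cH:7][c:6](N)[nH][c:1]1N`

Look at the bonds to be made and broken among C1, C5, C6 and C7 in `N[c:5]1[cH:7][c:6](N)[nH][c:1]1N>>N[C:5]1=[CH:7][C@:6]2(N)N[C@:1]12N`. By its class are meant the steps of two public data sets, computed anew, that share its pattern of bonds formed, broken and changed in order between the same elements. What do you have on the left? A pyrrole: a five-membered ring of four carbons and one nitrogen, and that nitrogen carries a hydrogen. Walk round the ring: the nitrogen, C1, C5, C7, C6, and back to the nitrogen. Three amino groups stand on it, one each on C1, C5 and C6, and C7 carries a hydrogen. Draw the ring with localised bonds and you have one double bond between C1 and C5 and another between C6 and C7.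

Which bond is made? C1-C6 forms, between the two carbons joined to the ring nitrogen, and each of these two carbons bears an amino group. Which bond is broken? None: all five ring connections of the pyrrole are still there on the right. What remains are changes of order. C1-C5 drops to a single bond. C6-C7 drops to a single bond. C5-C7 rises to a double bond.

What is new on the right? A four-membered carbon ring of C1, C5, C7 and C6, with its double bond between C5 and C7, and a three-membered ring of C1, C6 and the nitrogen, the two rings sharing C1-C6. C1 and C6 now bear four single bonds each, one of them to an amino group. The geometries come from B3LYP-D3(BJ)/def2-SVP; the barriers, electronic energies in the gas phase, count from the minimum at the reactant end of the path. The barrier of this step: 79.0 kcal/mol at M06-2X/def2-TZVP; 78.4 kcal/mol at ωB97M-V/def2-TZVP; the move, -0.6 kcal/mol. The 60 steps of its class computed alike show -1.2 kcal/mol in the median for that change, eight of ten between -1.9 kcal/mol and -0.7 kcal/mol: this step lies over the upper end of that span. What to allow for on a next step of this class computed alike: 0.7 kcal/mol around the barrier at M06-2X/def2-TZVP with the class's median added, as in eight of ten or more of these steps. This step's own sum, 77.8 kcal/mol, misses its barrier at ωB97M-V/def2-TZVP by 0.6 kcal/mol: within the allowance; that allowance is the span's longer side: a step can lie beyond the nearer end of the span and within the allowance; without the median added the miss is 0.6 kcal/mol; this step is one of the 60 steps counted.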